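Start with what sits on the reacting atoms in `O=[c:8]1[o:1][c:9](-c2ccc(-c3ccccc3F)cc2)[n:6][s:3]1>>O=[C:8]=[O:1].Fc1ccccc1-c1ccc([C:9]#[N+:6][S-:3])cc1`. The left side is a five-membered ring of O1, C9, N6, S3 and C8. C8 carries an exocyclic carbonyl oxygen and is bonded to O1 and S3 in the ring. C9 carries the aryl group and is bonded to O1 and N6. That aryl group is a benzene ring with a second benzene ring para to C9, and the second ring has a fluorine ortho to the link between the two rings. None of the aryl atoms is labelled, and no bond in that group changes. N6 and S3 are bonded to each other and carry no substituent.

Now read across the arrow. Two molecules stand on the right. One is carbon dioxide, built from C8, O1 and the exocyclic oxygen. The other is an open chain of C9, N6 and S3 that keeps the aryl group on C9, with a triple bond from C9 to N6, a positive formal charge on N6 and a negative formal charge on S3. So two ring bonds must break: C9-O1 and S3-C8. Those two are all that tie the carbon dioxide unit to the rest of the ring. Nothing forms between atoms that were apart, since every connection on the right already exists on the left. The nitrogen-sulfur bond stays in place. C8-O1 rises to a double bond, which gives C8 two double bonds to oxygen.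

How high is the saddle point between these two sides? Each number in a solvent rests on single points at the gas-phase geometries, in electronic energy at B3LYP-D3(BJ)/def2-SVP, and is set against the gas phase; the barrier is counted from the minimum at the reactant end of the path; up to 0.5 kcal/mol counts as about the same. In the calculation this ring opening has a barrier of 33.7 kcal/mol in the gas phase. For acetonitrile, the conductor-like model lowers the barrier by 1.1 kcal/mol; SMD lowers it by 1.5 kcal/mol. For toluene, the conductor-like model lowers the barrier by 0.5 kcal/mol; SMD lowers it by 0.9 kcal/mol: the first counts as about the same as in the gas phase. Of the two solvents in the conductor-like model, acetonitrile gives the lower barrier, by 0.6 kcal/mol. The charges are IAO charges. The labelled atoms are the ring atoms as drawn, O1, S3, N6, C8 and C9: C9-O1 and S3-C8 break, C8-O1 rises to a double bond, and C9-N6 becomes the triple bond of the open chain. At the transition state the labelled atoms bear 0.21 e less charge, signs aside, than at the reactant end of the path. Take 100 steps computed alike whose labelled atoms bear over 0.10 e less charge, signs aside, at the transition state: acetonitrile in the conductor-like model lowers the barrier in 31 of them, leaves it about the same in 35 and raises it in 34; this step is among the 31 with the lower barrier; in SMD acetonitrile lowers this step's barrier. On the same geometries the more reliable ωB97M-V/def2-TZVP gives this step a gas-phase barrier of 41.5 kcal/mol.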